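`C[C:8](=[O:3])[N-:9][N+:2]#[C:1]c1ccccc1Cl`

An acyl group sits on N9 and an ortho-chlorophenyl group sits on C1 in the reaction `C[C:8](=[O:3])[N-:9][N+:2]#[C:1]c1ccccc1Cl>>C[c:8]1[o:3][c:1](-c2ccccc2Cl)[n:2][n:9]1`. The step drawn here, read from left to right, is a ring closure of an N-acyl nitrile imine to a 1,3,4-oxadiazole. The reactant is an open chain. C8 carries a methyl group, a double bond to O3 and a single bond to N9. N9 bears a formal negative charge and is singly bonded to N2, which bears a formal positive charge and a triple bond to C1. C1 has two neighbours in the reactant, N2 and the ortho-chlorophenyl ring. O3 is a terminal oxygen whose one partner is C8. The product is a neutral five-membered ring, built from O3, C1, N2, N9 and C8, with the methyl group on C8 and the ortho-chlorophenyl ring on C1. The new bond is C1-O3, which closes the ring and gives C1 a third neighbour and O3 a second. No pair of atoms loses its bond entirely. C8-O3 drops to a single bond and N9-C8 rises to a double bond. C1-N2, drawn triple in the reactant, is drawn double in the product. Neither formal charge remains on the product side. All energies are electronic energies in the gas phase; the geometries come from B3LYP-D3(BJ)/def2-SVP and stay the same at both levels; reaction energies are differences between the reactant and the product, each at its lowest located minimum. This step's reaction energy reads -29.9 kcal/mol at B3LYP-D3(BJ)/def2-SVP and -28.5 kcal/mol at B3LYP-D3(BJ)/def2-TZVP; the shift is +1.4 kcal/mol. Over 134 counted steps of this class, the median shift is +0.9 kcal/mol, with eight of ten between +0.1 kcal/mol and +1.4 kcal/mol; this step is among those counted and lies at the upper end of that span. As to a further step of the class, add 0.9 kcal/mol to the value at B3LYP-D3(BJ)/def2-SVP, and the result estimates its reaction energy at B3LYP-D3(BJ)/def2-TZVP, give or take 0.8 kcal/mol (how far the span above reaches from its median); the margin is on the shift between the two levels alone, not on how accurate either level is. On this step: -29.9 kcal/mol plus 0.9 kcal/mol gives -29.0 kcal/mol, where B3LYP-D3(BJ)/def2-TZVP gives -28.5 kcal/mol, a gap of 0.5 kcal/mol, inside the margin. With the geometries unchanged, a better level, ωB97M-V/def2-TZVP, gives this step a reaction energy of -38.9 kcal/mol.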